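`C=C[C:1]#[N+:2][O-:9].O=C/[CH:4]=[CH:6]/c1ccco1>>C=C[C:1]1=[N:2][O:9][C@H:6](c2ccco2)[C@H:4]1C=O`

`C=C[C:1]#[N+:2][O-:9].O=C/[CH:4]=[CH:6]/C(F)(F)F>>C=C[C:1]1=[N:2][O:9][C@H:6](C(F)(F)F)[C@H:4]1C=O`

The two reactions drawn here belong to one class: read from left to right, each is a 1,3-dipolar cycloaddition of a nitrile oxide to an alkene.

Both reactions start from the same nitrile oxide, a chain of C1, N2 and O9 with a triple bond C1-N2, a positive charge on N2, a negative charge on O9 and a vinyl group on C1. Both use an unsaturated aldehyde as the alkene: C4 and C6 share the double bond, and the aldehyde group sits on C4. In each reaction two bonds form, C1-C4 and O9-C6, and no bond breaks. The double bond C4-C6 drops to a single bond, and the triple bond C1-N2 drops to a double bond. O9 stays bonded to N2, so a ring of five atoms closes. One group differs, and it sits on C6, an atom that gains a bond in the reaction, the new bond to O9. The 2-furyl member carries a furan ring there, joined through the carbon next to the furan oxygen. The trifluoromethyl member carries a carbon with three fluorines. Each product is a five-membered ring of C1, N2, O9, C6 and C4, with the vinyl group on C1, the aldehyde group on C4 and the varied group on C6.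

Which barrier is the lower is said only for gaps over 1.0 kcal/mol; no structure is optimised anew for either level: the geometries are those of B3LYP-D3(BJ)/def2-SVP; the barriers are told in electronic energy, in the gas phase; a barrier means, for both members, the height above the separated molecules.

The 2-furyl member comes to a barrier of 6.8 kcal/mol at B3LYP-D3(BJ)/def2-SVP, the trifluoromethyl member to one of 4.8 kcal/mol; the trifluoromethyl member's is the lower by 2.0 kcal/mol.

At B3LYP-D3(BJ)/def2-TZVP the calculation gives 10.2 kcal/mol for the 2-furyl member and 8.7 kcal/mol for the trifluoromethyl member; between the two lies a gap of 1.5 kcal/mol, the trifluoromethyl member being the lower.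

With the change of level the 2-furyl member's barrier moves by +3.4 kcal/mol and the trifluoromethyl member's by +3.9 kcal/mol; with its sign, as the trifluoromethyl member's barrier less the 2-furyl member's, the gap reads -2.0 kcal/mol and then -1.5 kcal/mol: a move of 0.5 kcal/mol.

Taking the counted pairs of the class together, 781 pairs of 884 reactions, by size, the median move is 2.8 kcal/mol for a barrier and 0.3 kcal/mol for a gap, and eight gaps of ten move by 0.7 kcal/mol or less; 445 of the pairs have a gap that is called at B3LYP-D3(BJ)/def2-SVP: at B3LYP-D3(BJ)/def2-TZVP the order is kept in 378 of these, turned round in none and too close to call in 67; this pair is among those counted.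

With a further pair of the class in view, the estimate of the gap at B3LYP-D3(BJ)/def2-TZVP is the gap at B3LYP-D3(BJ)/def2-SVP, to within 0.7 kcal/mol in eight cases of ten; the barriers themselves move at least twice as far: 2.8 kcal/mol in the median against 0.3 kcal/mol; these numbers are on the change of level alone, not on how true either level is.

For this pair the gap's move is 0.5 kcal/mol: within the 0.7 kcal/mol of eight in ten; the trifluoromethyl member has the lower barrier at B3LYP-D3(BJ)/def2-SVP and at B3LYP-D3(BJ)/def2-TZVP alike: the order holds.

How often such an estimate holds was counted on some computed cases of the class; for further cases it may hold less often.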